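Groups on the reacting atoms, read straight off `[BH3-:1][NH3+:6].C/[CH:2]=[N:5]/C>>[BH2:1][NH2:6].C[CH2:2][NH:5]C`. B1 bears three hydrogens, H1 among them, and its one other neighbour is N6. N6 bears three hydrogens, H6 among them, and its one other neighbour is B1. So the amine borane `[BH3-][NH3+]` has no carbon group at all. On the imine `C/[CH:2]=[N:5]/C`, C2 carries a methyl group and one hydrogen, and N5 carries a methyl group and no hydrogen. The step drawn here, read from left to right, is a transfer of two hydrogens from an amine borane to an imine.

Note to self: check the formal charges. The amine borane as drawn has minus on B1 and plus on N6; the imine has none.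

Two bonds form and two break, and the two travelling hydrogens start on different atoms. H1 sits on boron: B1-H1 breaks and H1-C2 forms. H6 sits on nitrogen: H6-N6 breaks and H6-N5 forms. Keep the pairing straight: the hydrogen from boron ends up on carbon, the hydrogen from nitrogen ends up on nitrogen. C2-N5 drops to a single bond. B1-N6 is drawn as a plain line on both sides of the arrow, so the drawing gives no word on its order.

New in `C[CH2:2][NH:5]C`: C2 now has two hydrogens beside its methyl group, and N5 now has a hydrogen beside its methyl group. New in `BN`: two hydrogens each on boron and nitrogen, and the formal charges are gone.

Gas phase, electronic energies, barriers from the separated molecules; the geometries come from B3LYP-D3(BJ)/def2-SVP. From M06-2X/def2-TZVP to ωB97M-V/def2-TZVP this step's barrier goes from 10.8 kcal/mol to 12.7 kcal/mol: by +1.9 kcal/mol. Eight of ten of the 44 steps of its class computed alike show a move between +0.8 kcal/mol and +2.1 kcal/mol, with a median of +1.5 kcal/mol: this step lies inside that span. In eight of ten or more of these steps the class's median, added to the barrier at M06-2X/def2-TZVP, gave the barrier at ωB97M-V/def2-TZVP to within 0.7 kcal/mol: on a next step of the class computed alike allow for that much. Held against this step: the sum, 12.3 kcal/mol, lies 0.4 kcal/mol from the barrier at ωB97M-V/def2-TZVP, 12.7 kcal/mol: inside the allowance.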